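What could a forecaster see before any calculation? It saw the structures, the bonds that change, the level and the medium. It saw no energy, no length and no bond order from the calculation. The drawing is this: `[BH3-:3][NH3+:4].CC(=O)OCC/[CH:2]=[N:1]/C>>[BH2:3][NH2:4].CC(=O)OCC[CH2:2][NH:1]C`. As drawn, from left to right, this step is a transfer of two hydrogens from an amine borane to an imine. Partner A is `[BH3-:3][NH3+:4]`, which bears B3, N4, H3 and H4, and partner B is `C/[N:1]=[CH:2]/CCOC(C)=O`, which bears N1 and C2. Two bonds form, H4-N1 and H3-C2, and two break, H4-N4 and B3-H3. H3 leaves B3 for C2, and H4 leaves N4 for N1.

What has to be known about this step? The height of the barrier comes first, then the stretch of the two breaking bonds, then the place of the saddle point along the path. The forecaster reasoned that a hydride on boron and a proton on nitrogen would be handed over in a matched fashion, and that no charge would build up. The imine carbon should take the hydride, and the imine nitrogen should take the proton. The forecaster judged that the ester group and the methyl on N1 would change this picture only slightly. The forecaster inferred its barrier from this view of a neutral, relaxed transition state.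

The geometry needed a separate argument. The forecaster reasoned that the hydride motion would be the more advanced, since it thought B3-H3 weaker and more polarisable than H4-N4. H4-N4 should stretch less, with the proton lagging behind. The breaking bonds should be clearly stretched but unbroken and the new bonds should still be long, so the forecaster judged the transition state central.

Each of these claims can now be tested, but a convention has to be fixed beforehand: what follows is electronic energy at B3LYP-D3(BJ)/def2-TZVP on geometries from B3LYP-D3(BJ)/def2-SVP in the gas phase wherever nothing else is named, with each barrier counted from the separated molecules. What is the step worth overall? Between the two sides stands a reaction energy in electronic energy between the separate, relaxed molecules of the two sides at B3LYP-D3(BJ)/def2-TZVP//B3LYP-D3(BJ)/def2-SVP in the gas phase that comes to -27.8 kcal/mol. And how high is the climb on the way there? With the saddle point and the minima on both sides kept as optimised at B3LYP-D3(BJ)/def2-SVP, the barrier in electronic energy above the separated molecules in the gas phase comes to 3.1 kcal/mol at B3LYP-D3(BJ)/def2-SVP, 9.7 kcal/mol at M06-2X/def2-TZVP, 11.3 kcal/mol at ωB97M-V/def2-TZVP, 9.1 kcal/mol at ωB97X-D/6-311+G(d,p) and 8.5 kcal/mol at B3LYP-D3(BJ)/def2-TZVP. The blind forecast of 22.0 kcal/mol for the barrier in electronic energy above the separated molecules at B3LYP-D3(BJ)/def2-TZVP//B3LYP-D3(BJ)/def2-SVP in the gas phase was 13.5 kcal/mol too high.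

Does a surrounding medium alter that figure? Going from the gas phase to the SMD (solvation model based on density) continuum model of toluene at B3LYP-D3(BJ)/def2-SVP, in electronic energy, raises the barrier, counted from the separated molecules, by 5.3 kcal/mol. For the second medium, going from the gas phase to the SMD (solvation model based on density) continuum model of acetonitrile at B3LYP-D3(BJ)/def2-SVP, in electronic energy, raises the barrier, counted from the separated molecules, by 10.4 kcal/mol.

Now the bond that has to give up H4. What length does it reach at the saddle point? The path opens with an H4-N4 distance of 1.05 Å at the reactant end of the path and arrives at an H4-N4 distance of 1.26 Å at the transition state. The forecast of 1.15 Å for H4-N4 was 0.11 Å too short.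

The same question goes to the bond that has to give up H3. The reactant carries a B3-H3 distance of 1.23 Å at the reactant end of the path, and the saddle point carries a B3-H3 distance of 1.33 Å at the transition state. The forecast of 1.40 Å for B3-H3 was 0.07 Å too long, which counts as a hit.

What of the two bonds still being made? The saddle point holds an H4-N1 distance of 1.33 Å and an H3-C2 distance of 1.58 Å. The finished bonds come to an H4-N1 distance of 1.02 Å at the product end of the path and an H3-C2 distance of 1.11 Å.

Lengths alone leave the place on the path open, and bond orders need a convention of their own: the charges are IAO charges and the bond orders are of Wiberg's kind, in the IAO basis, at B3LYP-D3(BJ)/def2-SVP. The bond order of H3-C2 at the transition state, 0.29, is smaller than that of H4-N1, 0.41. The bond order of H4-N4 at the transition state, 0.49, is smaller than that of B3-H3, 0.64. Measured against the whole change, H4-N1 has covered 37% of the way to its product bond order at the transition state, and H3-C2 has covered 31% of the way to its product bond order. For the breaking pair, H4-N4 has covered 38% of the way to its product bond order, and B3-H3 has covered 34% of the way to its product bond order. The forecast that the hydride would lead, with H4-N4 stretching less than B3-H3, does not hold: the proton is slightly ahead. On average the four forming and breaking bonds stand at 35% of their change in bond order, and the step has a synchronicity of 0.95 at the transition state. Along the path the bonds change in one stage. The blind forecast that the transition state would be central does not hold: the saddle point is early.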